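`Cl[C:1]#[N+:9][O-:7].CCN(C)[C:3]#[N:5]`

What are the molecules on each side of this step, and which bonds between its labelled atoms are new and which are gone?

A chlorine sits on C1 of `Cl[C:1]#[N+:9][O-:7]`, a chain of three reacting atoms in which C1 is triple-bonded to N9, N9 bears a formal positive charge and O7 a formal negative charge. An amino nitrogen bearing one ethyl and one methyl group sits on C3 of `CCN(C)[C:3]#[N:5]`, whose cyano group is the triple bond from C3 to the terminal nitrogen N5. On the right stands `CCN(C)[c:3]1[o:7][n:9][c:1](Cl)[n:5]1`, one molecule built from both partners.

The step drawn here, read from left to right, is a 1,3-dipolar cycloaddition of a nitrile oxide to a nitrile.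

The product holds a ring of five atoms, two carbons, two nitrogens and one oxygen, running C3, O7, N9, C1, N5 and back to C3. Two bonds are new. C1-N5 forms between the chlorine-bearing carbon and the cyano nitrogen, and O7-C3 forms between the negatively charged oxygen and the cyano carbon. The product side holds no triple bond. The product carries no formal charge on N9 or O7.

A reaction energy is the difference between the separate, relaxed molecules of the two sides; all energies are electronic energies in the gas phase; both levels are run on one set of geometries, from B3LYP-D3(BJ)/def2-SVP. This step's reaction energy is -69.7 kcal/mol at B3LYP/def2-SVP and -74.1 kcal/mol at B3LYP-D3(BJ)/def2-SVP, a shift of -4.4 kcal/mol. In this class, with 66 steps counted, the shift has its median at -4.4 kcal/mol; -5.0 kcal/mol to -3.7 kcal/mol holds eight of ten; this step, one of those counted, lies inside that span. With a further step of this class in hand, take 4.4 kcal/mol off its reaction energy at B3LYP/def2-SVP to estimate the one at B3LYP-D3(BJ)/def2-SVP, usually to within 0.7 kcal/mol, that span's farthest reach from its median; what the margin covers is the shift's spread among the counted steps, not the error of either level. Worked on this step, -69.7 kcal/mol less 4.4 kcal/mol makes -74.1 kcal/mol: the value at B3LYP-D3(BJ)/def2-SVP, to the tenth.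

How often such an estimate holds was counted on some computed cases of the class; for further cases it may hold less often.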